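`CO[C@H:8]1[C:3](=O)[CH:2]=[C:6]1CC(C)C`

A methoxy group and one hydrogen sit on C8 of the reactant, an isobutyl chain sits on C6, one hydrogen sits on C2, and a carbonyl oxygen sits on C3: `CO[C@H:8]1[C:3](=O)[CH:2]=[C:6]1CC(C)C>>CO/[CH:8]=[C:6](\CC(C)C)[CH:2]=[C:3]=O`. The step drawn here, read from left to right, is an electrocyclic ring opening of a cyclobutenone to a vinylketene. The reactant is a four-membered carbocycle with a ketone and an alkene in its ring. Going round the ring, the atoms are C8, C3, C2 and C6, so the carbonyl carbon C3 is bonded to the saturated carbon C8 on one side and to the alkene carbon C2 on the other. C8 is the one stereocentre of the reactant. C6, the alkene carbon that carries the isobutyl chain, is bonded to C8, so the two substituted carbons are neighbours in the ring. The single bond that breaks is C3-C8, the ring bond between the carbonyl carbon and the carbon with the methoxy group. No new sigma bond forms, and the ring opens to a chain. C2-C6, the double bond of the ring, drops to a single bond. C6-C8 rises to a double bond, and C3-C2 rises to a double bond. In the product, C3 is the ketene carbon, doubly bonded to C2 and to its oxygen. C8 is now an alkene carbon with no stereocentre, and it bears the methoxy group and one hydrogen; the methoxy group and the isobutyl chain on C6 are drawn cis across the new alkene. Geometries from B3LYP-D3(BJ)/def2-SVP; on them electronic energies in the gas phase, barriers from the reactant at its lowest located minimum. The barrier of this step: 22.3 kcal/mol at B3LYP/def2-SVP; 22.2 kcal/mol at B3LYP-D3(BJ)/def2-SVP; the move, -0.1 kcal/mol. The class's own record, 578 steps computed alike: a median move of -0.5 kcal/mol, eight of ten from -1.3 kcal/mol to +0.1 kcal/mol: this step lies inside that span. Between B3LYP/def2-SVP and B3LYP-D3(BJ)/def2-SVP the class's median move is small, -0.5 kcal/mol: on a next step of this class computed alike it is the allowance that counts: 0.8 kcal/mol around the barrier at B3LYP/def2-SVP with the median added, as in eight of ten or more of these steps. For this step the sum is 21.8 kcal/mol and the barrier at B3LYP-D3(BJ)/def2-SVP 22.2 kcal/mol: 0.4 kcal/mol apart, within the allowance.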